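Question: which bonds change in the step `COC(=O)C[N:7]=[N+:4]=[N-:8].FC(F)(F)[C:3]#[N:2]>>COC(=O)C[n:7]1[n:4][n:8][n:2][c:3]1C(F)(F)F`, and how high is its barrier?

Answer: the first molecule is methyl azidoacetate. Its reacting atom N7 carries a methylene group, and that methylene group is joined to the carbonyl carbon of the ester group. N7 is bonded to the central nitrogen N4, and N4 is bonded to the terminal nitrogen N8; as drawn, N4 bears the formal positive charge and N8 the formal negative charge. The second molecule is trifluoroacetonitrile. Its reacting carbon C3 carries the trifluoromethyl group and is joined by a triple bond to N2, which bears no further group. As drawn, from left to right, this step is a 1,3-dipolar cycloaddition of an organic azide to a cyano group. Two bonds form between the molecules: N7-C3 joins the substituted nitrogen of the azide chain to the cyano carbon, and N8-N2 joins the terminal nitrogen of that chain to the cyano nitrogen. New in the product is a five-membered ring of four nitrogen atoms and one carbon, drawn without formal charges. C3-N2 and N4-N8 are both ring bonds there. N7 now bears the methylene group and two ring neighbours, and C3 bears the trifluoromethyl group and two ring neighbours.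

In this class two molecules meet at the saddle point; level, geometries and harmonic frequencies: B3LYP-D3(BJ)/def2-SVP; ideal gases, 298.15 K, 1 atm each; barriers count from the separated molecules. To the electronic barrier are added the changes in zero-point energy and thermal enthalpy and the entropy term, which is minus the temperature times the change in entropy. In free energy the barrier of this step reads 24.7 kcal/mol, in electronic energy 11.5 kcal/mol: they differ by the correction, +13.2 kcal/mol. +12.8 kcal/mol is the entropy term by itself: where two molecules moved and turned freely, one unit does so at the saddle point, and the rest has become vibration. +13.6 kcal/mol is the median correction over 31 of the class's steps, and +12.8 kcal/mol to +14.3 kcal/mol holds four in five of them; the step told here lies inside that range. On a further step of the class add 13.6 kcal/mol to the electronic barrier and keep a margin of 0.8 kcal/mol: that held in at least four of five counted steps. On this step the rule predicts 25.1 kcal/mol, the calculation finds 24.7 kcal/mol, 0.4 kcal/mol away, inside the margin.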